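What sits on the reacting atoms? The step is drawn as `C[N+:5](C)([CH2:7][CH3:8])[CH-:1]C#N>>[CH2:8]=[CH2:7].C[N:5](C)[CH2:1]C#N`. N5 carries the formal positive charge and bears two methyl groups, the ethyl group through C7, and C1. C1, bonded to N5, carries the formal negative charge, one hydrogen of its own and the cyano group. H8 is bonded to C8, the methyl end of the ethyl group. The chain from C1 through N5, C7 and C8 to H8 counts five atoms. Comparing the two sides, H8-C1 forms, H8-C8 breaks and C7-N5 breaks, and C8-C7 rises to a double bond. On the right, both formal charges are gone.

As drawn, from left to right, this step is an alpha',beta elimination of a free ammonium ylide over five centres, the ylide carbon taking the beta hydrogen, giving an alkene and a tertiary amine.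

What has to be known before a barrier means anything? At the very least, on which structures and at which level it was found. The saddle point and the minima on both sides were optimised at B3LYP-D3(BJ)/def2-SVP, and every other level named here is a single point on those geometries. The level is B3LYP-D3(BJ)/def2-SVP in the gas phase and the energies are given in electronic energy, unless something else is named; a barrier is counted from the reactant at its lowest located minimum.

How high is the saddle point above the ylide? The calculation gives a barrier of 15.5 kcal/mol in electronic energy above the reactant at its lowest located minimum at B3LYP-D3(BJ)/def2-SVP in the gas phase. And how do the two sides of the step stand to each other? The step comes with a -14.6 kcal/mol reaction energy in electronic energy between the separate, relaxed molecules of the two sides at B3LYP-D3(BJ)/def2-SVP in the gas phase.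

What becomes of these numbers at other levels? Start by leaving out the dispersion term. On the same geometries the calculation then yields a barrier of 14.8 kcal/mol in electronic energy above the reactant at its lowest located minimum at B3LYP/def2-SVP//B3LYP-D3(BJ)/def2-SVP in the gas phase. For the two sides there is a -21.5 kcal/mol reaction energy in electronic energy between the separate, relaxed molecules of the two sides at B3LYP/def2-SVP//B3LYP-D3(BJ)/def2-SVP in the gas phase. At B3LYP-D3(BJ)/def2-SVP, in electronic energy, the D3(BJ) dispersion term moves the barrier, counted from the reactant at its lowest located minimum, by 0.7 kcal/mol, which counts as about the same.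

What does a change of basis set alone do? Put the dispersion term back and take the other basis set. Those geometries now carry a barrier of 17.0 kcal/mol in electronic energy above the reactant at its lowest located minimum at B3LYP-D3(BJ)/def2-TZVP//B3LYP-D3(BJ)/def2-SVP in the gas phase. The two sides now come to a -16.7 kcal/mol reaction energy in electronic energy between the separate, relaxed molecules of the two sides at B3LYP-D3(BJ)/def2-TZVP//B3LYP-D3(BJ)/def2-SVP in the gas phase. Going from B3LYP-D3(BJ)/def2-SVP to B3LYP-D3(BJ)/def2-TZVP//B3LYP-D3(BJ)/def2-SVP, in electronic energy in the gas phase, raises the barrier, counted from the reactant at its lowest located minimum, by 1.5 kcal/mol.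

And a change of functional, with the basis set of the optimisation kept? On the same geometries the calculation arrives at a barrier of 17.4 kcal/mol in electronic energy above the reactant at its lowest located minimum at PBE0-D3(BJ)/def2-SVP//B3LYP-D3(BJ)/def2-SVP in the gas phase. For the whole step there is a -10.9 kcal/mol reaction energy in electronic energy between the separate, relaxed molecules of the two sides at PBE0-D3(BJ)/def2-SVP//B3LYP-D3(BJ)/def2-SVP in the gas phase. Going from B3LYP-D3(BJ)/def2-SVP to PBE0-D3(BJ)/def2-SVP//B3LYP-D3(BJ)/def2-SVP, in electronic energy in the gas phase, raises the barrier, counted from the reactant at its lowest located minimum, by 1.9 kcal/mol.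

What happens when that functional meets the other basis set? On those geometries next comes a barrier of 19.4 kcal/mol in electronic energy above the reactant at its lowest located minimum at PBE0-D3(BJ)/def2-TZVP//B3LYP-D3(BJ)/def2-SVP in the gas phase. The two sides come to a -11.9 kcal/mol reaction energy in electronic energy between the separate, relaxed molecules of the two sides at PBE0-D3(BJ)/def2-TZVP//B3LYP-D3(BJ)/def2-SVP in the gas phase. Going from B3LYP-D3(BJ)/def2-SVP to PBE0-D3(BJ)/def2-TZVP//B3LYP-D3(BJ)/def2-SVP, in electronic energy in the gas phase, raises the barrier, counted from the reactant at its lowest located minimum, by 3.9 kcal/mol.

One level remains to be asked. On the same geometries it yields a barrier of 22.1 kcal/mol in electronic energy above the reactant at its lowest located minimum at ωB97X-D/def2-SVP//B3LYP-D3(BJ)/def2-SVP in the gas phase. The step as a whole comes with a -13.5 kcal/mol reaction energy in electronic energy between the separate, relaxed molecules of the two sides at ωB97X-D/def2-SVP//B3LYP-D3(BJ)/def2-SVP in the gas phase. Going from B3LYP-D3(BJ)/def2-SVP to ωB97X-D/def2-SVP//B3LYP-D3(BJ)/def2-SVP, in electronic energy in the gas phase, raises the barrier, counted from the reactant at its lowest located minimum, by 6.6 kcal/mol.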